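What is actually drawn, before anyone says a word about it? `C#[C:3][C:2](=O)O.N[CH:9]=[O:10]>>C#[C:3][CH:9](N)[O:10][C:2](=O)O` is the first reaction, and `C/C(O)=C(/C)[N:4]=[C:1]=O.[H][H]>>C/C(O)=C(/C)[NH:4][CH:1]=O` is the second reaction. Trust neither arrow until every atom on the left has been found again on the right.

Start with the first reaction. Going in are an alkyne that carries a carboxylic acid group, and formamide. In the acid, C3 is the inner carbon of the triple bond, and C2 is the carboxyl carbon, joined directly to C3 and bearing a carbonyl oxygen and a hydroxyl group. In formamide, C9 carries an amino group, a hydrogen and the doubly bonded O10. Check the balance: the acid brings three carbons and two oxygens, formamide brings a carbon, a nitrogen and an oxygen, and the right-hand side shows four carbons, three oxygens and a nitrogen. Nothing has gone missing. Across the arrow, C3-C9 forms, C2-O10 forms, C2-C3 breaks and C9-O10 drops to a single bond. That makes two bonds that form, one that breaks, and a fourth that stays in place with its order changed. What does the right-hand side hold that the left did not? The carboxyl carbon has left the alkyne: C2 now stands on three oxygen atoms, with O10 as the link to C9. C9 has become a saturated carbon bearing the amino group, a hydrogen, O10 and C3. The triple bond is drawn on both sides, still on C3. Read whole, the carbon-oxygen double bond of formamide has slotted into the bond that held C2 to C3. At the transition state the reacting atoms C2, C3, C9 and O10 form a ring of four atoms.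

Each barrier is counted from the separated molecules; all stand at ωB97M-V/def2-TZVP on geometries from B3LYP-D3(BJ)/def2-SVP in the gas phase. A frequency calculation at B3LYP-D3(BJ)/def2-SVP gives the zero-point and thermal terms; the temperature is 298.15 K. The first reaction's barrier in kcal/mol: electronic energy 63.4; with zero-point energy 64.1; enthalpy 63.3; free energy (harmonic, 1 atm) 76.4; free energy (low modes after Grimme, 1 M) 74.6.

The second reaction gets the same audit. Going in are dihydrogen, made of Ha and Hb, and a molecule built on a carbon-carbon double bond. One carbon of that double bond bears a methyl group and a hydroxyl group. The other bears a methyl group and N4, the nitrogen of an isocyanate group. N4 is doubly bonded to C1, and C1 is doubly bonded to its oxygen. Check the balance again: five carbons, two oxygens and a nitrogen stand on each side of the arrow, and the right-hand side carries the two hydrogens of dihydrogen in addition. Across the arrow, N4-Ha forms, C1-Hb forms, Ha-Hb breaks and N4-C1 drops to a single bond. At the end N4 carries Ha, and C1 carries Hb with its oxygen still doubly bonded, so a formamide group now stands on the carbon-carbon double bond. The hydroxyl group, both methyl groups and that double bond are drawn on both sides. At the transition state the reacting atoms N4, C1, Ha and Hb form a ring of four atoms.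

The barrier of the second reaction, kind by kind, in kcal/mol: 58.9 (electronic energy), 60.8 (with zero-point energy), 58.9 (enthalpy), 68.2 (free energy, harmonic, 1 atm), 66.2 (free energy, low modes after Grimme, 1 M). At 298.15 K a move of the standard state from 1 atm to 1 M takes 1.9 kcal/mol (RT ln 24.46) off both free-energy barriers: two molecules become one saddle point in each reaction. The low modes' treatment after Grimme moves the first reaction's barrier by about +0.1 and the second's by about -0.2 kcal/mol in the last step, apart from the standard state.

Lay the two drawings next to each other and keep only what can be read off them. Each shows two bonds forming, one breaking and a double bond dropping to a single bond. Each also leaves a carbon-carbon multiple bond untouched: a triple bond in one drawing, a double bond in the other. The differences are just as plain, and there are several. In the first reaction the bond that breaks joins two carbon atoms, and in the second reaction it joins two hydrogen atoms. The first reaction reshuffles its heavy atoms, putting an oxygen between the former carboxyl carbon and the rest of the chain. The second reaction leaves its heavy skeleton connected as it was and adds hydrogen across a carbon-nitrogen double bond.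

In the two drawings laid side by side, one or more of the bonds that form or break in the second reaction end at a hydrogen atom, in the first reaction none does; both start from two molecules and end as one; the two are paired because their electronic barriers lie within 5.0 kcal/mol, their heavy atoms within three, they share no molecule and are not of one class. The first reaction's barrier is the higher in both: by 4.5 kcal/mol in electronic energy and by 8.4 kcal/mol in free energy (low modes after Grimme, 1 M), a gap wider by 3.9 kcal/mol. Step by step, the first reaction's barrier less the second's changes by -1.2 with zero-point energy, by +1.1 on the way to enthalpy, by +3.8 on the way to free energy and by +0.2 kcal/mol in the last step; a plus raises the first reaction's barrier against the second's. No other step moves the gap as far as the step to free energy does; in 42 of every 100 pairs of this kind (a hydrogen at the changing bonds in one reaction alone; both from two molecules to one) chosen as this one is, computed alike, in which one step leads at all, the same step leads; the step to free energy and zero-point energy pull against each other. Going from enthalpy to free energy (harmonic, 1 atm) moves the first reaction's barrier by +13.1 and the second reaction's by +9.3 kcal/mol: the first reaction's step is the higher by 3.8 kcal/mol. The first reaction's step from enthalpy to free energy (harmonic, 1 atm), +13.1 kcal/mol, by its parts: +10.7 from translation, +5.5 from rotation, -3.1 kcal/mol from vibrations. Of the second reaction's step of +9.3 kcal/mol from enthalpy to free energy (harmonic, 1 atm), translation gives +8.3, rotation +1.0, the vibrations 0.0 kcal/mol. The gap between the two steps comes from the motion of whole molecules (translation and rotation), 6.9 kcal/mol; 3.1 kcal/mol of it is taken back by the vibrations; in 82 of 100 pairs of this kind in which this step leads the larger of the two differences comes from the motion of whole molecules. In 67 of 100 pairs of this kind the zero-point step is the lower where a hydrogen is among the atoms whose bonds form or break; in this pair it is the other way round; here every pair of the kind is counted, whichever step leads, and only the two zero-point steps are compared.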